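The bonds that have to be made in `Br[C:7]([CH:4]=[CH2:8])=[CH2:6].COC(OC)/[CH:2]=[N:3]/C>>COC(OC)[C@H:2]1[CH2:8][CH:4]=[C:7](Br)[CH2:6][N:3]1C` are C8-C2 and C6-N3. In the same step, C2-N3, C8-C4 and C7-C6 each drop to a single bond, and C4-C7 rises to a double bond. The drawn product `COC(OC)[C@H:2]1[CH2:8][CH:4]=[C:7](Br)[CH2:6][N:3]1C` holds a ring of six atoms: N3, C2, C8, C4, C7 and C6. Bromine stays on C7, the dimethoxymethyl group stands on C2 and the methyl group on N3. As drawn, from left to right, this step is a hetero-Diels-Alder reaction of a diene with a heterodienophile. At the transition state the reacting atoms form a ring of six atoms, and its shape is endo, with dimethoxymethyl as the reference group.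

That saddle point is one structure, yet the barrier attached to it can be quoted as several numbers, all correct. How high is it in each kind of energy? How far does the number move from one level of theory to another on the same geometries?

What follows is electronic energy at ωB97M-V/def2-TZVP on geometries from B3LYP-D3(BJ)/def2-SVP in the gas phase, with each barrier counted from the separated molecules, wherever nothing else is named. On that convention the calculation assigns the step a barrier that comes to 24.0 kcal/mol in electronic energy above the separated molecules at ωB97M-V/def2-TZVP//B3LYP-D3(BJ)/def2-SVP in the gas phase. The first term beyond the bare electronic energy is the zero-point energy, and with it the step shows a barrier that comes to 25.9 kcal/mol in electronic energy with zero-point energy above the separated molecules at ωB97M-V/def2-TZVP//B3LYP-D3(BJ)/def2-SVP in the gas phase. For comparison, at B3LYP-D3(BJ)/def2-SVP in the gas phase, electronic energy with zero-point energy in place of electronic energy raises the barrier, counted from the separated molecules, by 1.9 kcal/mol. Enthalpy is the next kind, with a barrier that comes to 25.0 kcal/mol in enthalpy above the separated molecules at ωB97M-V/def2-TZVP//B3LYP-D3(BJ)/def2-SVP in the gas phase. At B3LYP-D3(BJ)/def2-SVP in the gas phase, enthalpy in place of electronic energy moves the barrier, counted from the separated molecules, by 1.0 kcal/mol: the two values count as about the same.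

The free energy of activation is the difference in Gibbs free energy between the saddle point and the separated reactants at a stated temperature and standard state. The harmonic treatment comes first, with a barrier that comes to 39.9 kcal/mol in free energy (harmonic, 1 atm) above the separated molecules at ωB97M-V/def2-TZVP//B3LYP-D3(BJ)/def2-SVP in the gas phase. The treatment of the low modes is the next choice, and it brings a barrier that comes to 40.6 kcal/mol in free energy (low modes after Grimme, 1 atm) above the separated molecules at ωB97M-V/def2-TZVP//B3LYP-D3(BJ)/def2-SVP in the gas phase. The standard state is the last choice. The harmonic treatment then yields a barrier that comes to 38.1 kcal/mol in free energy (harmonic, 1 M) above the separated molecules at ωB97M-V/def2-TZVP//B3LYP-D3(BJ)/def2-SVP in the gas phase. The treatment of the low modes after Grimme yields a barrier that comes to 38.7 kcal/mol in free energy (low modes after Grimme, 1 M) above the separated molecules at ωB97M-V/def2-TZVP//B3LYP-D3(BJ)/def2-SVP in the gas phase. At B3LYP-D3(BJ)/def2-SVP in the gas phase, free energy (harmonic, 1 M) in place of electronic energy raises the barrier, counted from the separated molecules, by 14.1 kcal/mol.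

The geometries now stay fixed, and the electronic method becomes the choice. Level after level on the same structures (the saddle point and the minima on both sides, from B3LYP-D3(BJ)/def2-SVP), the barrier in electronic energy above the separated molecules in the gas phase reads 16.5 kcal/mol at B3LYP-D3(BJ)/def2-SVP, 14.7 kcal/mol at PBE0-D3(BJ)/def2-SVP, 20.1 kcal/mol at ωB97X-D/def2-SVP and 24.0 kcal/mol at ωB97M-V/def2-TZVP. Two shifts stand beside that series. Going from B3LYP-D3(BJ)/def2-SVP to PBE0-D3(BJ)/def2-SVP//B3LYP-D3(BJ)/def2-SVP, in electronic energy in the gas phase, lowers the barrier, counted from the separated molecules, by 1.8 kcal/mol. Going from B3LYP-D3(BJ)/def2-SVP to ωB97X-D/def2-SVP//B3LYP-D3(BJ)/def2-SVP, in electronic energy in the gas phase, raises the barrier, counted from the separated molecules, by 3.6 kcal/mol.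

Where does the step lead? The path ends on a reaction energy that comes to -31.7 kcal/mol in electronic energy between the minima at the two ends of the path at B3LYP-D3(BJ)/def2-SVP in the gas phase. The calculation also gives a reaction energy that comes to -31.6 kcal/mol in electronic energy between the minima at the two ends of the path at ωB97M-V/def2-TZVP//B3LYP-D3(BJ)/def2-SVP in the gas phase.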